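`C[N:6]([C:7](C(F)F)=[O:8])[SiH:2](C)C>>C/[N:6]=[C:7](\C(F)F)[O:8][SiH:2](C)C`

`C[N:6]([C:7](c1cccc(Cl)c1)=[O:8])[SiH:2](C)C>>C/[N:6]=[C:7](\c1cccc(Cl)c1)[O:8][SiH:2](C)C`

The two reactions shown share their class: either one, taken from left to right as drawn, is a 1,3-shift of a silyl group from nitrogen to oxygen.

A single group separates the two structures: the substituent on C7, which is a difluoromethyl group in the difluoromethyl member and a 3-chlorophenyl group in the 3-chlorophenyl member. The left-hand side of each reaction is a silyl amide, in which N6 carries a methyl group, the carbonyl carbon C7 and the dimethylsilyl group, attached through Si2. The right-hand side of each reaction is a silyl imidate, with the dimethylsilyl group on oxygen. For both members, the Si2-O8 bond is new on the right-hand side and the Si2-N6 bond is gone. N6-C7 rises to a double bond and C7-O8 drops to a single bond. The varied group stands on C7 on both sides of each reaction, directly on an atom whose bonds change. Si2 lies one atom away from C7, through N6 on the left-hand side and through O8 on the right-hand side. In the difluoromethyl member, the atom attached to C7 is a carbon bearing two fluorines and one hydrogen. In the 3-chlorophenyl member, it is a carbon of a six-membered ring, with the chlorine meta to it.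

Reaction energies are ranked with their signs, the more negative being the lower, and not ranked at 1.0 kcal/mol or less apart; for both members the reaction energy is taken between the reactant and the product, each at its lowest located minimum, right-hand side less left-hand side; gas phase and electronic energy are common to the four reaction energies; the same structures, those optimised at B3LYP-D3(BJ)/def2-SVP, are used at both levels.

The difluoromethyl member has a reaction energy of 4.5 kcal/mol at B3LYP-D3(BJ)/def2-SVP, the 3-chlorophenyl member one of 3.3 kcal/mol: the 3-chlorophenyl member is lower in reaction energy by 1.2 kcal/mol.

Taken at ωB97M-V/def2-TZVP, the reaction energy is 2.7 kcal/mol in the difluoromethyl member's case and 1.9 kcal/mol in the 3-chlorophenyl member's, 0.8 kcal/mol from each other: no lower member is named.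

On paper, the 3-chlorophenyl member's reaction forwards and the difluoromethyl member's backwards add up to an exchange, whose energy is the 3-chlorophenyl member's reaction energy less the difluoromethyl member's.

Putting ωB97M-V/def2-TZVP in place of B3LYP-D3(BJ)/def2-SVP shifts the difluoromethyl member's reaction energy by -1.8 kcal/mol and the 3-chlorophenyl member's by -1.4 kcal/mol; the difference was -1.2 kcal/mol and becomes -0.8 kcal/mol: a change of 0.4 kcal/mol.

Within the class (244 counted pairs from 171 reactions), by size, reaction energies shift by 1.8 kcal/mol in the median and differences change by 0.4 kcal/mol; eight in ten differences change by no more than 0.8 kcal/mol; 119 pairs can be ranked at B3LYP-D3(BJ)/def2-SVP, and at ωB97M-V/def2-TZVP the ranking is unchanged in 87, reversed in 1 and lost, as too close, in 31; this pair is part of that count.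

For one more pair from the class, estimate the difference at ωB97M-V/def2-TZVP by the one at B3LYP-D3(BJ)/def2-SVP; eight times out of ten the two lie within 0.8 kcal/mol; the ranking is kept in 87 of 119 ranked pairs; one reaction energy alone shifts by 1.8 kcal/mol in the median, at least double the 0.4 kcal/mol of a difference; what is measured is the change of level, not the error of either level.

In this pair the difference changes by 0.4 kcal/mol, within the rule's 0.8 kcal/mol; at B3LYP-D3(BJ)/def2-SVP the lower reaction energy belongs to the 3-chlorophenyl member; at ωB97M-V/def2-TZVP the call is too close.

How often such an estimate holds was counted on some computed cases of the class; for further cases it may hold less often.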